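Which number is the barrier of the step below, and from where and at what level of theory is it counted? In `O=C[C@@H:7]1[CH:8]=[N:5][CH2:4]1>>O=C/[CH:7]=[CH:8]\[N:5]=[CH2:4]`, the aldehyde group sits on C7, which also carries one hydrogen and is bonded to C8 and C4. C8 carries one hydrogen and is doubly bonded to N5. C4 is a methylene group joined to N5. The reactant holds a four-membered ring. Across the arrow, C7-C4 breaks, C7-C8 rises to a double bond, N5-C4 rises to a double bond, and C8-N5 drops to a single bond. The step drawn here, read from left to right, is a four-electron ring opening of a 1-azetine.

How high does the saddle point of this change stand? From which minimum is that height counted, and what do other levels give on the same geometries? The calculation locates a saddle point in which the aldehyde's carbonyl group is s-trans to the forming C7-C8 double bond. For the energies, barriers are counted from the reactant at its lowest located minimum; unless something else is named they are given in electronic energy, in the gas phase, at ωB97M-V/def2-TZVP//B3LYP-D3(BJ)/def2-SVP. On that count the calculation finds a barrier in electronic energy above the reactant at its lowest located minimum at ωB97M-V/def2-TZVP//B3LYP-D3(BJ)/def2-SVP in the gas phase that comes to 28.8 kcal/mol.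

One molecule enters the step, so there are no separated partners to count from. The path has a minimum at its reactant end, and that minimum is a starting point of its own. Here the calculation has a barrier in electronic energy above the minimum at the reactant end of the path at ωB97M-V/def2-TZVP//B3LYP-D3(BJ)/def2-SVP in the gas phase that comes to 28.8 kcal/mol.

Next comes the level of theory. With the saddle point and the minima on both sides kept as optimised at B3LYP-D3(BJ)/def2-SVP, the barrier in electronic energy above the reactant at its lowest located minimum in the gas phase comes to 25.1 kcal/mol at B3LYP-D3(BJ)/def2-SVP, 28.4 kcal/mol at M06-2X/6-311+G(d,p), 26.9 kcal/mol at PBE0-D3(BJ)/def2-TZVP and 28.8 kcal/mol at ωB97M-V/def2-TZVP. Set beside the level of the geometries, in electronic energy in the gas phase, the change from B3LYP-D3(BJ)/def2-SVP to M06-2X/6-311+G(d,p)//B3LYP-D3(BJ)/def2-SVP raises the barrier, counted from the reactant at its lowest located minimum, by 3.4 kcal/mol. Likewise, in electronic energy in the gas phase, the change from B3LYP-D3(BJ)/def2-SVP to PBE0-D3(BJ)/def2-TZVP//B3LYP-D3(BJ)/def2-SVP raises the barrier, counted from the reactant at its lowest located minimum, by 1.8 kcal/mol.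

Where does the step lead? The step has a reaction energy in electronic energy between the minima at the two ends of the path at ωB97M-V/def2-TZVP//B3LYP-D3(BJ)/def2-SVP in the gas phase that comes to -5.8 kcal/mol. It also has a reaction energy in electronic energy between the minima at the two ends of the path at B3LYP-D3(BJ)/def2-SVP in the gas phase that comes to -11.9 kcal/mol.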